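`Cl[C:5]#[N+:4][N-:2]c1ccccc1.CCOC[C:7]#[CH:9]`

Let us start with what sits on the reacting atoms. In the first molecule, C5 bears a chlorine and is joined to N4 by a triple bond as drawn. N4 carries a formal positive charge, and N2 carries a formal negative charge and the phenyl ring. In the second molecule, C9 is the terminal carbon of the triple bond and still has its hydrogen, while C7 bears the ethoxymethyl group. We write the whole step on the board: `Cl[C:5]#[N+:4][N-:2]c1ccccc1.CCOC[C:7]#[CH:9]>>CCOC[c:7]1[n:2](-c2ccccc2)[n:4][c:5](Cl)[cH:9]1`.

As drawn, from left to right, this step is a 1,3-dipolar cycloaddition of a nitrile imine to an alkyne.

Two bonds form, C5-C9 and N2-C7. The product has a five-membered ring, with the phenyl ring on N2, the ethoxymethyl group on C7 and the chlorine on C5.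

What could we say before any calculation? The forecaster reasoned that this dipole is high in energy and unstabilized, so the barrier should be low. The forecaster argued that the chlorine on C5 would slightly stabilize the dipole and nudge the barrier up a little. It reasoned that the ether arm would be nearly neutral and that a terminal alkyne should be a modestly activated partner. The forecaster expected the step to release a great deal of energy, with a triple bond and a cumulated dipole traded for two new sigma bonds and a ring.

Now we ask how high the climb is, and we fix our convention: unless the sentence names something else, read every energy as electronic energy at ωB97M-V/def2-TZVP on geometries from B3LYP-D3(BJ)/def2-SVP in the gas phase and every barrier as measured from the separated molecules. The calculation gives a barrier of 4.3 kcal/mol at ωB97M-V/def2-TZVP//B3LYP-D3(BJ)/def2-SVP in the gas phase, in electronic energy, above the separated molecules. For this climb, the blind forecast of 12.0 kcal/mol for the barrier in electronic energy above the separated molecules at ωB97M-V/def2-TZVP//B3LYP-D3(BJ)/def2-SVP in the gas phase turned out 7.7 kcal/mol too high.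

Let us go through the kinds of energy in turn. Zero-point energy comes next, and we write down a barrier of 4.8 kcal/mol at ωB97M-V/def2-TZVP//B3LYP-D3(BJ)/def2-SVP in the gas phase, in electronic energy with zero-point energy, above the separated molecules. Enthalpy brings us to a barrier of 4.7 kcal/mol at ωB97M-V/def2-TZVP//B3LYP-D3(BJ)/def2-SVP in the gas phase, in enthalpy, above the separated molecules.

The free energy of activation is the difference in free energy between the saddle point and the starting state, at a given temperature and standard state.

The board now carries a barrier of 16.4 kcal/mol at ωB97M-V/def2-TZVP//B3LYP-D3(BJ)/def2-SVP in the gas phase, in free energy (harmonic, 1 atm), above the separated molecules. Treating the low modes differently, we reach a barrier of 18.2 kcal/mol at ωB97M-V/def2-TZVP//B3LYP-D3(BJ)/def2-SVP in the gas phase, in free energy (low modes after Grimme, 1 atm), above the separated molecules. With the other standard state, the harmonic treatment gives a barrier of 14.5 kcal/mol at ωB97M-V/def2-TZVP//B3LYP-D3(BJ)/def2-SVP in the gas phase, in free energy (harmonic, 1 M), above the separated molecules. The same standard state with the treated low modes gives a barrier of 16.3 kcal/mol at ωB97M-V/def2-TZVP//B3LYP-D3(BJ)/def2-SVP in the gas phase, in free energy (low modes after Grimme, 1 M), above the separated molecules.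

From where do we count? We take a second starting point and find a barrier of 8.7 kcal/mol at ωB97M-V/def2-TZVP//B3LYP-D3(BJ)/def2-SVP in the gas phase, in electronic energy, above the complex of the two partners. The same start gives a barrier of 9.9 kcal/mol at ωB97M-V/def2-TZVP//B3LYP-D3(BJ)/def2-SVP in the gas phase, in free energy (harmonic, 1 atm), above the complex of the two partners.

Where does the step lead? The path ends with a -111.7 kcal/mol reaction energy at ωB97M-V/def2-TZVP//B3LYP-D3(BJ)/def2-SVP in the gas phase, in electronic energy, between the minima at the two ends of the path. We also note a -106.9 kcal/mol reaction energy at B3LYP-D3(BJ)/def2-SVP in the gas phase, in electronic energy, between the minima at the two ends of the path. The separated sides show a -118.8 kcal/mol reaction energy at ωB97M-V/def2-TZVP//B3LYP-D3(BJ)/def2-SVP in the gas phase, in electronic energy, between the separate, relaxed molecules of the two sides. The blind forecast of -76.0 kcal/mol for the reaction energy in electronic energy between the separate, relaxed molecules of the two sides at ωB97M-V/def2-TZVP//B3LYP-D3(BJ)/def2-SVP in the gas phase turned out 42.8 kcal/mol too high.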